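The reaction as drawn, `C/[N+:8]([CH2-:4])=[CH:9]/C#N.CO[C:3](C)=[CH2:6]>>CO[C@@:3]1(C)[C@@H:9](C#N)[N:8](C)[CH2:4][CH2:6]1`, calls for two new bonds, C9-C3 and C4-C6, and C3-C6 drops to a single bond. As drawn, from left to right, this step is a 1,3-dipolar cycloaddition of an azomethine ylide to an alkene. The azomethine ylide `[CH2-:4]/[N+:8](C)=[CH:9]\C#N` presents three reacting atoms in a row, C4, N8 and C9. C4 is a methylene carbon with two hydrogens and the formal negative charge. N8 carries the formal positive charge and a methyl group; as drawn it has a single bond to C4 and a double bond to C9. C9 bears one hydrogen and the cyano group. The alkene `[CH2:6]=[C:3](C)OC` presents two reacting atoms, joined by the double bond C3-C6. C3 bears a methoxy group and a methyl group and has no hydrogen. C6 is a terminal methylene carbon with two hydrogens. The labels pair the ends of the two molecules: C9, with its cyano group, meets C3, with its methoxy and methyl groups, and the methylene carbon C4 meets the methylene carbon C6. In the product `CO[C@:3]1(C)[CH2:6][CH2:4][N:8](C)[C@@H:9]1C#N`, these five atoms form one new five-membered ring, a pyrrolidine. C3 and C9 are now neighbouring ring carbons and stereocentres: C3 bears the methoxy and methyl groups, C9 the hydrogen and the cyano group. N8 is a neutral ring nitrogen with its methyl group, and C4 and C6 are ring methylene groups. Barriers from the separated molecules, in electronic energy, in the gas phase, on geometries optimised at B3LYP-D3(BJ)/def2-SVP. This step's numbers are for its endo transition state. Endo and exo go by the alkene's methyl group here, and not by its ether group. This step's barrier reads 5.1 kcal/mol at B3LYP-D3(BJ)/def2-SVP and 9.0 kcal/mol at B3LYP-D3(BJ)/def2-TZVP, a move by +3.9 kcal/mol. Of its class 61 steps are computed alike: for them that move has a median of +3.4 kcal/mol, and eight of ten lie between +2.9 kcal/mol and +4.0 kcal/mol: this step lies inside that span. For a next step of this class computed alike: add the class's median to the barrier at B3LYP-D3(BJ)/def2-SVP and allow for 0.6 kcal/mol: so near the sum came to the barrier at B3LYP-D3(BJ)/def2-TZVP in eight of ten or more of these steps. This step's own sum, 8.5 kcal/mol, misses its barrier at B3LYP-D3(BJ)/def2-TZVP by 0.5 kcal/mol: within the allowance.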